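Let us begin with what the forecaster could see and what it could not. It had the structures, the list of bonds that change, the level and the medium, and it was asked for a forecast. It had no number of the calculation: no energy, no distance, no bond order. We put the same reaction on the board: `COC(=O)Oc1ccc(/[N:7]=[CH:5]/[C:3](C)=[N+:1]=[N-:8])cc1>>COC(=O)Oc1ccc(-[n:7]2[cH:5][c:3](C)[n:1][n:8]2)cc1`. As drawn, from left to right, this step is a ring closure of an alpha-diazoimine to a 1,2,3-triazole.

Let us read the drawing slowly, from left to right. The aryl ring carries a methyl carbonate group, and para to it stands N7. N7 is double-bonded to C5, which bears one hydrogen. C5 is joined by a single bond to C3. C3 carries a methyl group and is double-bonded to N1, and N1 is double-bonded to N8. N1 has the formal positive charge and N8 the formal negative one. So the chain runs N7, C5, C3, N1, N8, and its two ends are the atoms that must meet. N7-N8 forms as the one new bond, and nothing is marked as breaking. The product has a five-membered ring. The aryl group stays on N7 and the methyl group stays on C3.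

Now the forecaster's line of thought. The forecaster reasoned that the two ends of the chain would meet while its electrons shifted around the ring. It expected a strongly downhill step because the product would be a stabilised triazole. A step of that kind should have its transition state close to the reactant, so the forecaster judged it early. The chain should need only to bend and bring N7 and N8 within bonding reach. The forecaster concluded that N7-N8 would still be a long contact at that point, with little bond formation yet. It expected a low barrier too, and it thought that the cost would lie in bending the chain and in beginning to disturb the diazo group.

Now we turn to the calculation. Before any energy goes on the board, one convention: what follows is enthalpy at ωB97M-V/def2-TZVP on geometries from B3LYP-D3(BJ)/def2-SVP in the gas phase wherever nothing else is named, with each barrier counted from the minimum at the reactant end of the path. How high is the climb? The calculation gives a barrier of 7.9 kcal/mol in enthalpy above the minimum at the reactant end of the path at ωB97M-V/def2-TZVP//B3LYP-D3(BJ)/def2-SVP in the gas phase. The blind forecast of 13.0 kcal/mol for the barrier in enthalpy above the minimum at the reactant end of the path at ωB97M-V/def2-TZVP//B3LYP-D3(BJ)/def2-SVP in the gas phase was 5.1 kcal/mol too high. Across the whole step we write down a reaction energy of -25.0 kcal/mol in enthalpy between the minima at the two ends of the path at ωB97M-V/def2-TZVP//B3LYP-D3(BJ)/def2-SVP in the gas phase.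

We leave the energies there and go to the geometry of the new bond. The board carries N7-N8 measuring 1.35 Å at the product end of the path, and beside it N7-N8 measuring 2.30 Å at the transition state. The forecast of 2.05 Å for N7-N8 was 0.25 Å too short.

How far have the bonds come at the saddle point, and what do the two chain ends carry? By bond order is meant the Wiberg bond order in the IAO basis, by charge the IAO charge, at B3LYP-D3(BJ)/def2-SVP. The calculation sets -0.31 e on N7 at the reactant end of the path beside -0.27 e on N7 at the transition state. The other end of the new bond has -0.08 e on N8 at the reactant end of the path beside -0.04 e on N8 at the transition state. The optimised structure has a bond order of 0.29 for N7-N8, and N7-N8 has made 19% of its change in bond order. Along the chain the same structure has a bond order of 1.23 for C5-C3, a bond order of 1.63 for N7-C5 and a bond order of 2.23 for N1-N8. That brings us to the look of the transition state: the blind forecast that the transition state would be early holds: this is an early transition state.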